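How high is the barrier of this one step? The reaction as drawn is `c1cc(ccc1[C@]12C[C@@H]2C(N([CH2:8]C)C1=O)=O)N.O=C1[N:7]([O:2])C(=O)c2ccccc12>>[C@]12([C@H](C2)C(N(C1=O)[CH:8]C)=O)c1ccc(N)cc1.c1ccc2C(=O)[N:7](C(c2c1)=O)[OH:2]`. In kind, the step is a hydrogen atom transfer to the phthalimide N-oxyl radical.

What has to be known about the structures? The substrate holds a five-membered ring with two carbonyl groups flanking its nitrogen, and that ring is fused to a three-membered ring bearing an aminophenyl group. C8 is the methylene carbon of the ethyl group on the ring nitrogen, and it carries H8. O2 stands on N7, and N7 lies between the two carbonyl groups of the phthalimide oxyl. C8-H8 breaks and H8-O2 forms. What do the ring nitrogen next to C8 and the carbonyl groups next to N7 do to the cost? The drawing leaves that open.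

How far apart are the three reacting atoms at the saddle point? The saddle point has H8-O2 measuring 1.19 Å and C8-H8 at 1.34 Å. For scale, the computed structures have a C8-H8 length of 1.09 Å at the start of the path and an H8-O2 distance of 0.98 Å in the path's last minimum.

The drawing shows N7-O2 as a single bond on both sides, so does its length stay put? The optimised structures carry an N7-O2 distance of 1.25 Å at the reactant end of the path, an N7-O2 distance of 1.33 Å at the saddle and an N7-O2 distance of 1.36 Å at the product end.

Only now can the energy be asked for: counting starts at the complex of the two partners, with gas-phase electronic energy. A neural network potential named OrbMol v2 gave both energies and geometries. The potential was built to copy ωB97M-V with def2-TZVPD. A small network taught on like steps at the potential's target DFT level adjusted the electronic energies and left the geometries unchanged. What is the height of the climb? The calculation gives a barrier of 27.5 kcal/mol. And where does the step finish? Its balance comes to an energy of reaction of 17.1 kcal/mol, between the two end minima, where the products stay together as one complex. The barrier is counted from a single conformer and arrangement of the partners, and a lower one is not ruled out. Zero-point energy is not part of the electronic energies, while a hydrogen moves in this step.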